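In `F/[CH:2]=[CH:8]/[CH:3]=[CH2:7].CN(C)C(=O)C[CH:4]=[O:5]>>CN(C)C(=O)C[C@@H:4]1[CH2:7][CH:3]=[CH:8][C@@H:2](F)[O:5]1` we have two bonds to make: C7-C4 and C2-O5. Let us walk round the board with the labels. C7 is the methylene end of the diene `[CH2:7]=[CH:3]/[CH:8]=[CH:2]/F`. C2 is its other end and carries the fluorine. C4 and O5 are the carbon and the oxygen of the aldehyde group in `CN(C)C(=O)C[CH:4]=[O:5]`, whose chain ends in the dimethylamide group. No atom loses a neighbour here. What gives way is multiple bonding: C4-O5 drops to a single bond, C7-C3 drops to a single bond, C8-C2 drops to a single bond, and C3-C8 rises to a double bond. Counting O5, C2, C8, C3, C7 and C4 round the product, we have a six-membered ring. The step drawn here, read from left to right, is a hetero-Diels-Alder reaction of a diene with a heterodienophile.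

The saddle point has a ring of six reacting atoms, and it is exo. The calculation optimises this saddle point and the minima on both sides at B3LYP-D3(BJ)/def2-SVP, and every other level is a single point on those geometries. So we put the open questions on the board. How high is the barrier at the geometry's own level? What does each of the other two levels give for this saddle point? And how far does each of them stand from the geometry's own level?

What follows is electronic energy at B3LYP-D3(BJ)/def2-SVP in the gas phase, with each barrier counted from the separated molecules, wherever nothing else is named. We begin at home, where the saddle point carries a barrier of 17.7 kcal/mol above the separated molecules, in electronic energy at B3LYP-D3(BJ)/def2-SVP in the gas phase. The first single point brings a barrier of 22.2 kcal/mol above the separated molecules, in electronic energy at M06-2X/6-311+G(d,p)//B3LYP-D3(BJ)/def2-SVP in the gas phase. The second single point brings a barrier of 15.7 kcal/mol above the separated molecules, in electronic energy at PBE0-D3(BJ)/def2-SVP//B3LYP-D3(BJ)/def2-SVP in the gas phase.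

Now we look at the two ends of the arrow, the open diene and aldehyde on one side and the closed ring on the other. The optimised structures come out with a -35.9 kcal/mol reaction energy between the separate, relaxed molecules of the two sides, in electronic energy at B3LYP-D3(BJ)/def2-SVP in the gas phase. The first single point brings a -38.7 kcal/mol reaction energy between the separate, relaxed molecules of the two sides, in electronic energy at M06-2X/6-311+G(d,p)//B3LYP-D3(BJ)/def2-SVP in the gas phase. The second brings a -44.5 kcal/mol reaction energy between the separate, relaxed molecules of the two sides, in electronic energy at PBE0-D3(BJ)/def2-SVP//B3LYP-D3(BJ)/def2-SVP in the gas phase.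

Back to the saddle point, where we set each single point against the geometry's own level, in the same order. In electronic energy in the gas phase, the change from B3LYP-D3(BJ)/def2-SVP to M06-2X/6-311+G(d,p)//B3LYP-D3(BJ)/def2-SVP raises the barrier, counted from the separated molecules, by 4.5 kcal/mol. In electronic energy in the gas phase, the change from B3LYP-D3(BJ)/def2-SVP to PBE0-D3(BJ)/def2-SVP//B3LYP-D3(BJ)/def2-SVP lowers the barrier, counted from the separated molecules, by 2.0 kcal/mol.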